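`C[C@H:2]1[CH:1]=[C:3](c2ccc(C(F)(F)F)cc2)[CH2:4][C:7](=O)[O:6]1>>C/[CH:2]=[CH:1]/[C:3](c1ccc(C(F)(F)F)cc1)=[CH2:4].O=[C:7]=[O:6]`

`C[C@@H:2]1[CH:1]=[C:3](Br)[CH2:4][C:7](=O)[O:6]1>>C/[CH:2]=[CH:1]/[C:3](Br)=[CH2:4].O=[C:7]=[O:6]`

Each of the two reactions drawn here, read from left to right, is a retro-hetero-Diels-Alder loss of carbon dioxide from a 3,6-dihydro-2-pyranone to a diene.

The change between the two structures is the group on C3: the 4-(trifluoromethyl)phenyl member carries there a benzene ring with a trifluoromethyl group at the position opposite its point of attachment, and the bromo member carries a bromine atom. Each reactant contains a ring of six atoms, five carbons and one oxygen, which holds a cyclic ester and one carbon-carbon double bond. Going round the ring, C2 bears a methyl group and a hydrogen and is bonded to the ring oxygen O6; O6 is bonded to the carbonyl carbon C7, C7 to the methylene carbon C4, and C4 to C3; C3 is double-bonded to C1, and C1 closes the ring at C2. In both reactions two bonds break, C4-C7 and C2-O6, and no bond forms between atoms that were previously unbonded. C3-C1 drops to a single bond, C4-C3 and C1-C2 each rise to a double bond, and O6-C7 rises to a double bond. The changed group therefore stands on neither end of a breaking bond: its carbon, C3, is next to C4, which loses its bond to C7. The products are carbon dioxide, made up of C7, O6 and the carbonyl oxygen, and an open-chain diene with the methyl group on C2, the changed group on C3, and C4 as a methylene end.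

The numbers compared are electronic energies in the gas phase; gaps of 1.0 kcal/mol or less are left uncalled; the zero of both barriers is the reactant at its lowest located minimum; no structure is optimised anew for either level: the geometries are those of B3LYP-D3(BJ)/def2-SVP.

At B3LYP-D3(BJ)/def2-SVP the barrier is 32.7 kcal/mol for the 4-(trifluoromethyl)phenyl member and 35.2 kcal/mol for the bromo member; between the two lies a gap of 2.5 kcal/mol, the 4-(trifluoromethyl)phenyl member being the lower.

The barriers at B3LYP-D3(BJ)/def2-TZVP are 29.8 kcal/mol for the 4-(trifluoromethyl)phenyl member and 32.3 kcal/mol for the bromo member: the 4-(trifluoromethyl)phenyl member has the lower one, by 2.5 kcal/mol.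

The 4-(trifluoromethyl)phenyl member's barrier moves by -2.9 kcal/mol from B3LYP-D3(BJ)/def2-SVP to B3LYP-D3(BJ)/def2-TZVP, the bromo member's by -2.9 kcal/mol; the gap, the bromo member's barrier less the 4-(trifluoromethyl)phenyl member's, stays at +2.5 kcal/mol: no move, to the tenth.

Across 387 counted pairs of 306 reactions in this class, by size, the median move is 3.0 kcal/mol for a barrier and 0.4 kcal/mol for a gap, and eight gaps of ten move by 0.8 kcal/mol or less; counted over the 267 pairs whose gap is called at B3LYP-D3(BJ)/def2-SVP: the same order at B3LYP-D3(BJ)/def2-TZVP in 244, the other order in none, too close to call in 23; the count holds this pair too.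

As for a further pair of this class, the gap at B3LYP-D3(BJ)/def2-TZVP is estimated as the gap at B3LYP-D3(BJ)/def2-SVP, plus or minus 0.8 kcal/mol in eight cases of ten; the barriers themselves move at least twice as far: 3.0 kcal/mol in the median against 0.4 kcal/mol; what is counted is how the change of level carries through a pair, not the error of either level.

Worked on this pair: a move of 0.0 kcal/mol, within the 0.8 kcal/mol that eight of ten keep; the 4-(trifluoromethyl)phenyl member has the lower barrier at B3LYP-D3(BJ)/def2-SVP and at B3LYP-D3(BJ)/def2-TZVP alike: the order holds.

How often such an estimate holds was counted on some computed cases of the class; for further cases it may hold less often.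

With the geometries unchanged, a better level, ωB97M-V/def2-TZVP, gives barriers of 38.3 kcal/mol for the 4-(trifluoromethyl)phenyl member and 41.0 kcal/mol for the bromo member.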